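Begin at the reactant end of the path, before any bond has started to change. The step as drawn is `CC(C)[C@:4]1(C(F)(F)F)[CH2:7][C:1](=O)[O:6]1>>CC(C)[C:4](C(F)(F)F)=[CH2:7].O=[C:1]=[O:6]`. As drawn, from left to right, this step is a loss of carbon dioxide from a beta-lactone ([2+2] cycloreversion to an alkene).

What is the molecule at this end? It is `CC(C)[C@:4]1(C(F)(F)F)[CH2:7][C:1](=O)[O:6]1`, one neutral molecule that contains a four-membered ring of three carbons and one oxygen. Going round that ring one meets C4, C7, C1 and O6, and O6 is bonded back to C4.

What does each ring atom carry? C4 bears an isopropyl group and a trifluoromethyl group, and it has no hydrogen of its own. It is the one stereocentre of the molecule as drawn. C7 is a plain methylene, with two hydrogens and no other group. C1 is a carbonyl carbon: beyond its two ring bonds it has a double bond to an oxygen outside the ring, an atom that bears no label. O6 is the ring oxygen and carries nothing further.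

Which bonds break? C7-C1 breaks, and C4-O6 breaks. These two bonds share no atom; they lie on opposite sides of the ring, and with both of them gone the ring is open in two places and the molecule is in two pieces.

What becomes of the two ring bonds that remain? C7-C4 rises to a double bond, and O6-C1 rises to a double bond. No new bond joins atoms that were apart in the reactant.

What comes away at the product end? One product is `O=[C:1]=[O:6]`, carbon dioxide, made of C1, O6 and the unlabelled oxygen. The other is `CC(C)[C:4](C(F)(F)F)=[CH2:7]`, an alkene. Its C4 still bears the isopropyl and trifluoromethyl groups, and its C7 is a terminal methylene. In this alkene C4 is no longer a stereocentre.

A bond's progress is the share made of its change in Wiberg bond order from end to end of the path; the energies, electronic, in the gas phase, at B3LYP-D3(BJ)/def2-SVP, count from the minimum at the reactant end of the path. The barrier comes to 39.1 kcal/mol, the reaction energy to -13.5 kcal/mol. The saddle point has C7-C1 at 1.80 Å (bond order 0.54) and C4-O6 at 2.14 Å (bond order 0.20). On the mean the two breaking bonds have come 61% of their way at the saddle point; the 142 steps of its class computed alike show a median of 59%, eight of ten between 57% and 60%: this step lies at the upper edge of that span. Cut in two at their median reaction energy, -14.7 kcal/mol, these steps part so: the more downhill half has its saddle points at a median of 59%, the other half at 59%: in this class the two halves do not part clearly; this step is of the less downhill half. Beside two other classes computed alike, from the most downhill on, each with its median reaction energy and the median of how far the bonds have come at its saddle points: 123 steps of the kind a 1,3-dipolar cycloaddition of an azomethine ylide to an alkyne: -67.2 kcal/mol, 21%; this step's own class, 142 steps: -14.7 kcal/mol, 59%; 44 steps of the kind a loss of carbon dioxide from a 1,3,4-oxathiazol-2-one to a nitrile sulfide: +8.6 kcal/mol, 62%. In 0 of every 100 steps of this step's class the bond that stands in C7-C1's place is further along at the saddle point than the one in C4-O6's, in 98 the other way round; in 2 the two are level or no call can be made; in this step C4-O6 is the further along.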